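Reading `CO/C([CH+:3][CH:5]=[CH2:2])=[CH:8]\[c:4]1ccccc1>>COC1=[CH:3][CH+:5][CH2:2][C@@H:8]1[c:4]1ccccc1` from left to right, the bond to make is C2-C8, and the double bonds to undo are C2-C5 and the bond between C8 and the methoxy-bearing carbon, each of which drops to a single bond. As drawn, from left to right, this step is a 4 pi electrocyclic ring closure of a pentadienyl cation. The reactant is an open chain of five carbons that carries a positive charge, with a phenyl ring as its one ring. At one end of the chain stands C2, a methylene end, double-bonded to C5, which bears one hydrogen. C5 is joined to C3, the carbon that bears one hydrogen and, as drawn, the formal positive charge. C3 is joined to the next carbon of the chain, which carries a methoxy group through its oxygen and has no hydrogen. That methoxy-bearing carbon is double-bonded to C8, the other end of the chain. C8 bears one hydrogen and the phenyl ring, attached through the ring carbon C4. The two carbons that have to meet are therefore the two ends of the chain: C2 with its two hydrogens, and C8 with its hydrogen and its phenyl ring. The product `COC1=[CH:3][CH+:5][CH2:2][C@@H:8]1[c:4]1ccccc1` has a new five-membered carbon ring, closed by C2-C8. In that ring C2 is a methylene carbon and C8 is a stereocentre bearing hydrogen and the phenyl ring, the double bond joins the methoxy-bearing carbon to C3, and the formal positive charge stands on C5. Gas phase, electronic energies, barriers from the reactant at its lowest located minimum; the geometries come from B3LYP-D3(BJ)/def2-SVP. This step's barrier reads 8.8 kcal/mol at B3LYP-D3(BJ)/def2-SVP and 4.5 kcal/mol at ωB97M-V/def2-TZVP, a move by -4.3 kcal/mol. Among the 87 steps of its class computed alike the median move is -2.1 kcal/mol; between -4.3 kcal/mol and -0.3 kcal/mol lie eight of ten: this step lies at the lower edge of that span. What to allow for on a next step of this class computed alike: 2.2 kcal/mol around the barrier at B3LYP-D3(BJ)/def2-SVP with the class's median added, as in eight of ten or more of these steps. This step's own sum, 6.7 kcal/mol, misses its barrier at ωB97M-V/def2-TZVP by 2.2 kcal/mol: within the allowance; without the median added the miss is 4.3 kcal/mol; this step is itself among the 87 steps counted.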